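`C=CC[N+:2](=[CH2:3])[O-:1].C[Se][CH:6]=[CH2:9]`

Note to self, start with the groups on the drawing: N2 carries an allyl group and C6 a methylseleno group, in `C=CC[N+:2](=[CH2:3])[O-:1].C[Se][CH:6]=[CH2:9]>>C=CC[N:2]1[CH2:3][CH2:9][C@H:6]([Se]C)[O:1]1`. The step drawn here, read from left to right, is a 1,3-dipolar cycloaddition of a nitrone to an alkene. The nitrone `C=CC[N+:2](=[CH2:3])[O-:1]` has the formal plus charge on N2 and the formal minus charge on O1, and its N2 is double-bonded to C3, a methylene end. The alkene `[CH2:9]=[CH:6][Se]C` has selenium on C6, a methyl group on that selenium, one hydrogen on C6, and C9 as its methylene end. Now the bonds. C3-C9 forms between the two methylene ends. O1-C6 forms between the nitrone oxygen and the carbon bearing selenium. C3-N2 drops to a single bond, and C9-C6 drops to a single bond. The product `C=CC[N:2]1[CH2:3][CH2:9][C@H:6]([Se]C)[O:1]1` is a five-membered ring with O1 bonded to N2, and neither of those two atoms carries a formal charge there; C6 is a stereocentre. At the saddle point the reacting atoms form a ring of five atoms, and the transition state is endo, with methylseleno as the reference group. Barriers are heights above the separated molecules; the structures are the gas-phase ones throughout, and a solvent model is laid on them in single-point calculations; the barriers told here are electronic energies, all at B3LYP-D3(BJ)/def2-SVP. In a conductor-like polarizable continuum model of acetonitrile this step's barrier is 9.4 kcal/mol; in the SMD (solvation model based on density) continuum model of acetonitrile it is 8.5 kcal/mol, a shift of -0.9 kcal/mol with the change of model. Among the steps counted for the class, 513 in all, the median of the shifts is -0.6 kcal/mol, and -1.0 kcal/mol to -0.1 kcal/mol is the span of eight in ten; this step, itself counted, lies within that span. Turning to a further step of this class, the barrier in the conductor-like model of acetonitrile less 0.6 kcal/mol serves as the estimate of the one in the SMD model of acetonitrile; that estimate has a margin of 0.5 kcal/mol (so far does the span reach from its median); no error of a continuum model is in that margin, only the spread of the shift; with 0.5 kcal/mol of margin on 0.6 kcal/mol, eight cases of ten share the sign of the shift, while its size runs from -1.0 kcal/mol to -0.1 kcal/mol. Taking this step as the case, 9.4 kcal/mol less 0.6 kcal/mol is 8.8 kcal/mol, and the calculation in the SMD model of acetonitrile has 8.5 kcal/mol; the two lie 0.3 kcal/mol apart, inside the margin; without the 0.6 kcal/mol of the rule the gap is 0.9 kcal/mol. On the same geometries the more reliable ωB97M-V/def2-TZVP puts this step's gas-phase barrier 7.0 kcal/mol higher than B3LYP-D3(BJ)/def2-SVP does.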